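Take nothing on trust, the drawing included: two bonds are at issue in `COc1cccc(C(C)(C)[S@@H+:5][SiH2-:9])c1>>COc1cccc(C(C)(C)[S:5][SiH3:9])c1`, and they are Si9-H5, which forms, and S5-H5, which breaks. Check the left side atom by atom. S5 carries H5, Si9 and a quaternary carbon, and it bears a formal positive charge. Si9 carries two hydrogens of its own and bears a formal negative charge. The quaternary carbon holds two methyl groups and a six-membered ring, and that ring has a methoxy group in the meta position. Now the right side. The former H5 sits on Si9, which then has three hydrogens, S5 has Si9 and the quaternary carbon as its two neighbours, and neither atom bears a formal charge. The ring, the methoxy group and the methyl groups are drawn alike on both sides, and sulfur and silicon are joined on both sides. So the drawing moves one hydrogen between two atoms that stay joined.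

As drawn, from left to right, this step is a shift of a hydrogen from sulfur to silicon in the Lewis adduct of a silylene with a single thiol molecule, the second half of the insertion into the S-H bond, computed in the gas phase.

What the drawing leaves open is the energy and the distances along the way, and for those a calculation is needed. Unless something else is named, an energy here is an electronic energy at B3LYP-D3(BJ)/def2-SVP in the gas phase and a barrier is counted from the minimum at the reactant end of the path. Bond orders are Wiberg bond orders in the IAO basis. Each point of the path told below carries two distances and two bond orders, for Si9-H5 and for S5-H5, and those are the bonds to watch.

Look at H5: how far does it stand from Si9 and from S5?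

1% of the way along the stretch of the path in which the bonds change, the electronic energy at B3LYP-D3(BJ)/def2-SVP in the gas phase lies 10.4 kcal/mol above the minimum at the reactant end of the path; Si9-H5 measures 2.30 Å (bond order 0.05), S5-H5 measures 1.36 Å (0.92).

Where does the transition state lie?

The transition state is reached at 63% of the stretch of the path in which the bonds change. And a place on the path is one measure; how far have the bond changes themselves come there? Judged by how far the bond changes have come at the transition state, 59% on average (under 40% early, over 60% late), the transition state is central; the per cent of the stretch says where it lies on the way, which is another measure. As for the profile, the path runs in one stage.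

How high is that saddle point, on the level of the geometry and on a second one? The climb comes out as a barrier that comes to 16.5 kcal/mol above the minimum at the reactant end of the path, in electronic energy at B3LYP-D3(BJ)/def2-SVP in the gas phase, and beside it stands a barrier that comes to 19.9 kcal/mol above the minimum at the reactant end of the path, in electronic energy at ωB97M-V/def2-TZVP//B3LYP-D3(BJ)/def2-SVP in the gas phase.

Past the transition state, look at H5 again: how far does it stand from Si9 and from S5 now?

93% of the way along the stretch of the path in which the bonds change, the electronic energy at B3LYP-D3(BJ)/def2-SVP in the gas phase lies 10.9 kcal/mol above the minimum at the reactant end of the path; Si9-H5 measures 1.51 Å (bond order 0.85), S5-H5 measures 1.98 Å (0.13).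

From the point at 93% of that stretch the energy has 54.8 kcal/mol yet to fall to the minimum at the product end of the path. The calculation gives a -43.9 kcal/mol reaction energy between the minima at the two ends of the path, in electronic energy at B3LYP-D3(BJ)/def2-SVP in the gas phase.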